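Two bonds have to break in `CC[O:7][C@@:1]1(COC(=O)OC)[N:3]=[N:6]1>>CC[O:7][C:1]COC(=O)OC.[N:3]#[N:6]`: C1-N3 and C1-N6. None has to be made: the drawing shows no new bond between any pair of atoms. As drawn, from left to right, this step is a loss of dinitrogen from a diazirine to a carbene. On the left, C1, N3 and N6 make a three-membered ring, and N3-N6 is drawn as a double bond inside it. C1 carries two further groups: the ethoxy group through O7, and a methylene group bound through oxygen to a methyl carbonate. On the right, C1 holds those two groups and nothing else, and N3 and N6 stand apart as a separate molecule, with N3-N6 drawn as a triple bond. O7-C1 is drawn single on both sides.

The structures lead to three questions. What height does the barrier of this step take at the level where the saddle point was found? How far does that number differ when another level is placed on the same optimised structures? What do the two sides of the arrow come to at each level? The saddle point and the minima on both sides were optimised at B3LYP-D3(BJ)/def2-SVP. Each of the other levels enters as a single point on those structures. Unless something else is named, barriers are counted from the reactant at its lowest located minimum and given in electronic energy, in the gas phase, at B3LYP-D3(BJ)/def2-SVP.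

The shifts come first, one level at a time. The opening level carries a name close to that of the geometry's own. Set against B3LYP-D3(BJ)/def2-SVP, B3LYP/def2-SVP//B3LYP-D3(BJ)/def2-SVP moves the barrier, counted from the reactant at its lowest located minimum, by 0.3 kcal/mol: the two values count as about the same; both barriers are in electronic energy in the gas phase. Next stand two levels that carry one functional name on two basis sets. With the first of them, set against B3LYP-D3(BJ)/def2-SVP, M06-2X/6-311+G(d,p)//B3LYP-D3(BJ)/def2-SVP raises the barrier, counted from the reactant at its lowest located minimum, by 4.9 kcal/mol; both barriers are in electronic energy in the gas phase. With the second, set against B3LYP-D3(BJ)/def2-SVP, M06-2X/6-31G(d)//B3LYP-D3(BJ)/def2-SVP raises the barrier, counted from the reactant at its lowest located minimum, by 6.2 kcal/mol; both barriers are in electronic energy in the gas phase. The remaining pair differs in functional and in basis set at once. For the first of these, set against B3LYP-D3(BJ)/def2-SVP, ωB97M-V/def2-TZVP//B3LYP-D3(BJ)/def2-SVP raises the barrier, counted from the reactant at its lowest located minimum, by 2.1 kcal/mol; both barriers are in electronic energy in the gas phase. For the second, set against B3LYP-D3(BJ)/def2-SVP, ωB97X-D/def2-SVP//B3LYP-D3(BJ)/def2-SVP raises the barrier, counted from the reactant at its lowest located minimum, by 6.8 kcal/mol; both barriers are in electronic energy in the gas phase.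

A shift is a difference and leaves the height itself open, so the heights come next, in the same order. The reference for all these shifts is a 24.8 kcal/mol barrier in electronic energy above the reactant at its lowest located minimum at B3LYP-D3(BJ)/def2-SVP in the gas phase. Beside it stands a 25.1 kcal/mol barrier in electronic energy above the reactant at its lowest located minimum at B3LYP/def2-SVP//B3LYP-D3(BJ)/def2-SVP in the gas phase. The pair on two basis sets opens with a 29.7 kcal/mol barrier in electronic energy above the reactant at its lowest located minimum at M06-2X/6-311+G(d,p)//B3LYP-D3(BJ)/def2-SVP in the gas phase. Its second member has a 31.0 kcal/mol barrier in electronic energy above the reactant at its lowest located minimum at M06-2X/6-31G(d)//B3LYP-D3(BJ)/def2-SVP in the gas phase. The remaining pair opens with a 26.9 kcal/mol barrier in electronic energy above the reactant at its lowest located minimum at ωB97M-V/def2-TZVP//B3LYP-D3(BJ)/def2-SVP in the gas phase. Its second member has a 31.6 kcal/mol barrier in electronic energy above the reactant at its lowest located minimum at ωB97X-D/def2-SVP//B3LYP-D3(BJ)/def2-SVP in the gas phase.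

The third question concerns the two sides of the arrow, the reactant on the left and the two separate molecules on the right. The order of levels stays as it was. The calculation opens with a 3.6 kcal/mol reaction energy in electronic energy between the separate, relaxed molecules of the two sides at B3LYP-D3(BJ)/def2-SVP in the gas phase. Next comes a 1.6 kcal/mol reaction energy in electronic energy between the separate, relaxed molecules of the two sides at B3LYP/def2-SVP//B3LYP-D3(BJ)/def2-SVP in the gas phase. The pair on two basis sets has a 2.9 kcal/mol reaction energy in electronic energy between the separate, relaxed molecules of the two sides at M06-2X/6-311+G(d,p)//B3LYP-D3(BJ)/def2-SVP in the gas phase. Its second member has an 8.3 kcal/mol reaction energy in electronic energy between the separate, relaxed molecules of the two sides at M06-2X/6-31G(d)//B3LYP-D3(BJ)/def2-SVP in the gas phase. The remaining pair opens with a -0.5 kcal/mol reaction energy in electronic energy between the separate, relaxed molecules of the two sides at ωB97M-V/def2-TZVP//B3LYP-D3(BJ)/def2-SVP in the gas phase. Its second member has a 7.7 kcal/mol reaction energy in electronic energy between the separate, relaxed molecules of the two sides at ωB97X-D/def2-SVP//B3LYP-D3(BJ)/def2-SVP in the gas phase.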